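`C1CC1[N+:3](=[CH2:6])[O-:5].C/[N:1]=[CH:4]/CC(F)(F)F`

Start with the bonds that have to be made: C6-N1 and O5-C4, two new single bonds in the step `C1CC1[N+:3](=[CH2:6])[O-:5].C/[N:1]=[CH:4]/CC(F)(F)F>>C[N:1]1[CH2:6][N:3](C2CC2)[O:5][C@H:4]1CC(F)(F)F`. The step drawn here, read from left to right, is a 1,3-dipolar cycloaddition of a nitrone to an imine. Nothing has to break outright, yet two double bonds go: C6-N3 drops to a single bond, and N1-C4 drops to a single bond.

Now read the partners atom by atom with me. In the nitrone `[CH2:6]=[N+:3]([O-:5])C1CC1` you have C6, a methylene end, double-bonded to N3. N3 carries the formal positive charge and a cyclopropyl group, which is a three-membered ring, and it is also bonded to O5, which carries the formal negative charge. You can think of C6, N3 and O5 as a chain of three atoms, with C6 and O5 at its two ends. In the imine `C/[N:1]=[CH:4]/CC(F)(F)F`, N1 carries a methyl group and is double-bonded to C4, and C4 carries one hydrogen and a trifluoroethyl group. Each end of the chain takes its own partner: C6 goes to N1, and O5 goes to C4.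

Now walk round the ring in the product `C[N:1]1[CH2:6][N:3](C2CC2)[O:5][C@H:4]1CC(F)(F)F`: N1, C6, N3, O5, C4 and back to N1. You have counted a five-membered ring, with the cyclopropyl group still on N3, the methyl group still on N1 and the trifluoroethyl group still on C4. At the transition state the reacting atoms form a ring of five atoms, and the shape is endo: the methyl group on N1 points to the side of N3.

You need two conventions to read the path. For the energies, unless something else is named, an energy here is an electronic energy at B3LYP-D3(BJ)/def2-SVP in the gas phase and a barrier is counted from the complex of the two partners. For the bonds, bond orders are Wiberg bond orders in the IAO basis. The path has a single stage.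

Put your eye on C6 and N1, and on O5 and C4: 1% into the stretch of the path in which the bonds change, the electronic energy at B3LYP-D3(BJ)/def2-SVP in the gas phase stands at 4.6 kcal/mol above the complex of the two partners; C6-N1 is 2.60 Å long (bond order 0.06), O5-C4 is 2.48 Å long (0.07).

Where does the transition state lie? The transition state comes at 48% of the stretch of the path in which the bonds change. Judged by how far the bond changes have come, the transition state is early.

And how high does it stand? Computed, the climb comes out as a barrier of 14.6 kcal/mol at B3LYP-D3(BJ)/def2-SVP in the gas phase, in electronic energy, above the complex of the two partners. Beside it stands a barrier of 16.6 kcal/mol at ωB97M-V/def2-TZVP//B3LYP-D3(BJ)/def2-SVP in the gas phase, in electronic energy, above the complex of the two partners.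

Now come back to C6-N1 and O5-C4 once more: 97% into the stretch of the path in which the bonds change, the electronic energy at B3LYP-D3(BJ)/def2-SVP in the gas phase stands at 5.3 kcal/mol below the complex of the two partners; C6-N1 is 1.47 Å long (bond order 0.97), O5-C4 is 1.60 Å long (0.80). Mark this: the point at 97% of that stretch is not the path's end: its energy stands 6.6 kcal/mol above the minimum at the product end of the path. The calculation gives a -11.9 kcal/mol reaction energy at B3LYP-D3(BJ)/def2-SVP in the gas phase, in electronic energy, between the minima at the two ends of the path.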